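`C1=CC[O:9][CH2:4]CC1`

C4 is a methylene carbon: it bears H4a and H4b and is bonded to the ether oxygen O9 and to a further methylene group. O9 has two neighbours, C4 and a second methylene group, and that second methylene group stands directly on the carbon-carbon double bond. The step as drawn is `C1=CC[O:9][CH2:4]CC1>>C1=CC[O+:9]=[C-:4]CC1.[H][H]`. The reactant `C1=CC[O:9][CH2:4]CC1` is a cyclic ether, and its ring has seven atoms, six carbons and one oxygen, with one carbon-carbon double bond. Going round the ring from C4, two methylene groups lie between C4 and the double bond on one side; O9 and one methylene group lie between them on the other. What is called its class here: steps of two public data sets, computed anew, whose bonds form, break and change in order between the same elements and in the same pattern as this one's.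

Both hydrogens that react stand on one carbon, and neither of them is on O9, which carries no hydrogen at all. Two bonds break and one forms. C4-H4a breaks and C4-H4b breaks, both at C4, and H4a-H4b forms, which gives the second product, molecular hydrogen, `[H][H]`. The other product, `[C-:4]1=[O+:9]CC=CCC1`, has the seven-membered ring of the reactant. New in it are the double bond C4-O9, a formal negative charge on C4, which now bears no hydrogen, and a formal positive charge on O9. These two formal charges cancel, and both products are neutral overall, like the reactant. The carbon-carbon double bond is not among the bonds that change. At the saddle point, three of the four named atoms, C4, H4a and H4b, form a ring, and C4-O9 lies outside that ring.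

Barriers from the minimum at the reactant end of the path, in electronic energy, in the gas phase, on geometries optimised at B3LYP-D3(BJ)/def2-SVP. Between B3LYP/def2-SVP and B3LYP-D3(BJ)/def2-SVP this step's barrier moves by -0.6 kcal/mol: from 88.7 kcal/mol to 88.1 kcal/mol. Of its class 75 steps are computed alike: for them that move has a median of -0.7 kcal/mol, and eight of ten lie between -0.9 kcal/mol and -0.5 kcal/mol: this step lies inside that span. For a next step of this class computed alike: add the class's median to the barrier at B3LYP/def2-SVP and allow for 0.2 kcal/mol: in eight of ten or more of these steps the sum lay that near the barrier at B3LYP-D3(BJ)/def2-SVP. On this step itself 88.7 kcal/mol with the median added gives 88.0 kcal/mol, 0.1 kcal/mol from the 88.1 kcal/mol at B3LYP-D3(BJ)/def2-SVP: within that allowance; with nothing added the two barriers lie 0.6 kcal/mol apart; this step is itself among the 75 steps counted.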